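`CO[c:3]1[cH:5][cH:1]o[cH:8]1.C1CC1[CH:2]=[O:4]>>CO[C:3]1=[CH:5][C@H:1]2O[C@@H:8]1[O:4][C@H:2]2C1CC1`

`CO[c:3]1[cH:5][cH:1]o[cH:8]1.C[CH:2]=[O:4]>>CO[C:3]1=[CH:5][C@H:1]2O[C@@H:8]1[O:4][C@H:2]2C`

The two reactions drawn here belong to one class: read from left to right, each is a hetero-Diels-Alder reaction of a diene with a heterodienophile.

The single change between the two structures is the group on C2 of the aldehyde: the cyclopropyl member carries a cyclopropyl ring there, the methyl member a methyl group. Everything else is drawn alike. The diene in both is a furan with a methoxy group on C3. Going round its five-membered ring, C3 is joined to C5, C5 to C1, C1 to the ring oxygen, that oxygen to C8, and C8 back to C3. C1 and C8 are the two carbons next to the ring oxygen, and they are the ends of the diene. The heterodienophile is the carbon-oxygen double bond of the aldehyde, C2-O4: cyclopropanecarbaldehyde in the cyclopropyl member, acetaldehyde in the methyl member. Two bonds form, C1-C2 and C8-O4, and no bond breaks outright. C2-O4 drops to a single bond, C1-C5 and C3-C8 drop to single bonds, and C5-C3 rises to a double bond. The varied group sits directly on a reacting atom: C2 is one end of the new bond C1-C2. Each product is a bridged bicycle: a new six-membered ring of C1, C2, O4, C8, C3 and C5, spanned by the furan oxygen between C1 and C8, with the methoxy group on the double bond C5-C3 and the varied group on C2.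

Both members' barriers are counted from the separated molecules; at 1.0 kcal/mol or less a gap counts as too close to call; the kind of energy and the level stay the same throughout: electronic energy, at B3LYP-D3(BJ)/def2-SVP; one set of geometries, from the gas phase, serves both media.

The cyclopropyl member's barrier stands at 26.7 kcal/mol and the methyl member's at 24.2 kcal/mol in the gas phase, a gap of 2.5 kcal/mol with the methyl member as the lower.

In a conductor-like polarizable continuum model of acetonitrile, the cyclopropyl member has a barrier of 26.8 kcal/mol and the methyl member one of 24.8 kcal/mol, a gap of 2.0 kcal/mol with the methyl member as the lower.

From the gas phase to the conductor-like model of acetonitrile the cyclopropyl member's barrier moves by +0.1 kcal/mol and the methyl member's by +0.6 kcal/mol; the gap, the methyl member's barrier less the cyclopropyl member's, goes from -2.5 kcal/mol to -2.0 kcal/mol: a move of 0.5 kcal/mol.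

Across 501 counted pairs of 513 reactions in this class, barriers move by 0.9 kcal/mol in the median, gaps by 0.6 kcal/mol, each taken without its sign; in eight of ten pairs the gap moves by 1.3 kcal/mol at most; the order that is called in the gas phase, in 350 pairs, stands in the conductor-like model of acetonitrile in 322, is turned round in none and is too close to call in 28; the count holds this pair too.

With a further pair of the class in view, take the gap in the gas phase as the estimate of the gap in the conductor-like model of acetonitrile, usually to within 1.3 kcal/mol; the barriers themselves move somewhat further: 0.9 kcal/mol in the median against 0.6 kcal/mol, less than twice as far; none of these numbers says how accurate the continuum model is.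

This pair's gap moves by 0.5 kcal/mol, within the 1.3 kcal/mol that eight of ten keep; the pair's order holds: the methyl member has the lower barrier in the gas phase and in the conductor-like model of acetonitrile.

How often such an estimate holds was counted on some computed cases of the class; for further cases it may hold less often.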